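The bonds to be made and broken can be read from `O=[CH:7][NH:5]N[C:8](O)=[O:6]>>O=[CH:7][O:6][C:8]1(O)N[NH:5]1`: N5-C8 and C7-O6 form, N5-C7 breaks, and C8-O6 drops to a single bond. The steps of its class are taken from two public data sets and computed anew: those in which the same pattern of bonds between the same elements forms, breaks and changes in order. The reactant is an open chain, a hydrazine with one substituent on each nitrogen. N5 carries a hydrogen and the formyl group, whose carbon C7 bears a hydrogen and a doubly bonded oxygen that has no label. The other nitrogen, also unlabelled, carries a hydrogen and a carboxyl group. The carbon of that group is C8, which bears a hydroxyl group and the carbonyl oxygen O6. The nitrogen-nitrogen bond stands on both sides of the arrow, as do the hydroxyl group on C8 and the double bond from C7 to its unlabelled oxygen. The reacting atoms are N5, C7, O6 and C8. In the reactant, the chain from C7 to O6 runs through N5, the unlabelled nitrogen and C8. At the saddle point the reacting atoms form a ring of four atoms. The formyl group leaves N5 and is bound to O6 in the product, and in the same step N5 takes C8 as a new partner. The product holds a new three-membered ring of C8, N5 and the unlabelled nitrogen, and a formate ester link through O6. C8 now bears the hydroxyl group, O6 and both ring nitrogens, N5 bears its hydrogen, and C7 bears its hydrogen, its doubly bonded oxygen and O6. The geometries come from B3LYP-D3(BJ)/def2-SVP; the barriers, electronic energies in the gas phase, count from the minimum at the reactant end of the path. This step's barrier is 91.1 kcal/mol at B3LYP/def2-SVP and 91.0 kcal/mol at B3LYP-D3(BJ)/def2-SVP: it moves by -0.1 kcal/mol. In its class, 96 steps computed alike, the same change comes to -0.3 kcal/mol in the median and to between -1.0 kcal/mol and +0.2 kcal/mol in eight of ten: this step lies inside that span. A small median move, -0.3 kcal/mol: what counts on a next step of this class computed alike is the allowance, 0.7 kcal/mol around the barrier at B3LYP/def2-SVP with the median added: it held in eight of ten or more of these steps. For this step too the sum came within the allowance: 90.8 kcal/mol, 0.2 kcal/mol from its barrier at B3LYP-D3(BJ)/def2-SVP; without the median added the miss is 0.1 kcal/mol; this step is itself among the 96 steps counted.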